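Start with what sits on the reacting atoms in `CC1(C)CC(=O)[N-:1][N+:8]1=[CH2:7].[CH2:2]=[O:5]>>CC1(C)CC(=O)[N:1]2[N:8]1[CH2:7][CH2:2][O:5]2`. N1 is drawn with a minus sign and is bonded to the ring carbonyl carbon. N8 is drawn with a plus sign, is bonded to the ring carbon that carries the two methyl groups, and holds C7, a methylene end, by a double bond. On the other molecule, C2 and O5 are joined by a double bond, and C2 carries two hydrogens. Partner A is `[CH2:7]=[N+:8]1[N-:1]C(=O)CC1(C)C`, which bears N1, C7 and N8, and partner B is `[CH2:2]=[O:5]`, which bears C2 and O5.

As drawn, from left to right, this step is a 1,3-dipolar cycloaddition of an azomethine imine to a carbonyl group. This way round is one of two ways in which these two partners could add; calculation alone does not settle which way such partners take in an experiment.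

Two bonds must form, C7-C2 and N1-O5. C7-N8 drops to a single bond, and C2-O5 drops to a single bond. The product as drawn has two five-membered rings sharing the nitrogen-nitrogen bond. For a chemist planning around this, the open questions are plain. Does anything sit between the two ends of the path? How far apart are the reacting atoms at the saddle point? Which new bond has come further there, and which partner gives electrons?

The path runs in one stage. The saddle point shows 1.77 Å for C7-C2 and 2.17 Å for N1-O5 at the transition state. The finished ring has a C7-C2 distance of 1.56 Å at the product end of the path and an N1-O5 distance of 1.51 Å.

Now for how far each bond has changed: the charges are IAO charges and the bond orders are of Wiberg's kind, in the IAO basis, at B3LYP-D3(BJ)/def2-SVP. C7-C2 stands at 71% of its change in bond order at the transition state, and N1-O5 stands at 34% of its change in bond order. Along the path N1-O5 lags behind C7-C2. The two drawn double bonds show C7-N8 with a bond order of 1.15 at the transition state and C2-O5 with a bond order of 1.35. The two forming bonds have made 52% of their change in bond order on average, and the saddle point is central.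

Which way do the electrons go? Partner A has given up 0.29 e of charge at the transition state, and partner B has taken up 0.29 e of charge at the transition state. The nitrogen end of the new oxygen link shows N1 with a charge of -0.36 e at the reactant end of the path, then N1 with a charge of -0.16 e at the transition state.

That leaves the energy, which is what decides whether a step like this is worth trying. The level is ωB97M-V/def2-TZVP//B3LYP-D3(BJ)/def2-SVP in the gas phase, the energies are given in electronic energy and a barrier is counted from the complex of the two partners, unless something else is named. What does it cost to bend each partner into shape? The electronic distortion energy of partner B at B3LYP-D3(BJ)/def2-SVP in the gas phase, 20.7 kcal/mol, is smaller than that of partner A, 23.5 kcal/mol. Against that bill stands an electronic interaction energy of -31.7 kcal/mol between the two distorted partners at the transition state at B3LYP-D3(BJ)/def2-SVP in the gas phase.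

How high is the pass itself? The step has to cross a barrier of 25.2 kcal/mol in electronic energy above the complex of the two partners at ωB97M-V/def2-TZVP//B3LYP-D3(BJ)/def2-SVP in the gas phase. Where does it end? The path closes with a reaction energy of 11.7 kcal/mol in electronic energy between the minima at the two ends of the path at ωB97M-V/def2-TZVP//B3LYP-D3(BJ)/def2-SVP in the gas phase.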